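In `Fc1cccc(/[N:4]=[CH:5]/[C:7]2=[C:9]([CH3:1])CCC2)c1>>Fc1cccc([NH:4]/[CH:5]=[C:7]2/CCC[C:9]2=[CH2:1])c1`, the bond H1-N4 has to form and the bond H1-C1 has to break. The reactant is built on a five-membered carbon ring with one double bond in it. That double bond, C9-C7, carries the methyl carbon C1 on C9 and the imine carbon C5 on C7. The imine nitrogen N4 bears an aryl ring with fluorine meta to the nitrogen. H1 starts on C1 and ends on N4, and the drawn double bonds move along the chain C1, C9, C7, C5, N4. C1-C9 rises to a double bond, C7-C5 rises to a double bond, C9-C7 drops to a single bond and C5-N4 drops to a single bond. As drawn, from left to right, this step is a [1,5] sigmatropic shift of hydrogen from a methyl group, cis to the imine carbon and facing the lone pair of nitrogen, to the nitrogen of a 1-azadiene, giving a dienamine.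

The saddle point and the minima on both sides were optimised at B3LYP-D3(BJ)/def2-SVP, and each further level named below is a single point on those geometries. How high is the barrier for carrying H1 from C1 to N4, and how far does its value differ from level to level? What energy separates the product from the reactant, level by level? The setting, unless another is named: electronic energy, B3LYP-D3(BJ)/def2-SVP, the gas phase, with a barrier measured from the reactant at its lowest located minimum.

The shifts come first, level by level. One single point differs from the geometry's own level in its basis set alone. With B3LYP-D3(BJ)/def2-SVP as the reference, B3LYP-D3(BJ)/6-31G(d)//B3LYP-D3(BJ)/def2-SVP gives a barrier, counted from the reactant at its lowest located minimum, that is 4.0 kcal/mol higher, in electronic energy in the gas phase. The next differs in functional and in basis set. With B3LYP-D3(BJ)/def2-SVP as the reference, PBE0-D3(BJ)/def2-TZVP//B3LYP-D3(BJ)/def2-SVP moves the barrier, counted from the reactant at its lowest located minimum, by no more than 0.2 kcal/mol, in electronic energy in the gas phase: the two values count as about the same. The remaining two levels use one further functional with two different basis sets. With B3LYP-D3(BJ)/def2-SVP as the reference, ωB97X-D/6-311+G(d,p)//B3LYP-D3(BJ)/def2-SVP gives a barrier, counted from the reactant at its lowest located minimum, that is 3.7 kcal/mol higher, in electronic energy in the gas phase. For the second of these two, with B3LYP-D3(BJ)/def2-SVP as the reference, ωB97X-D/def2-TZVP//B3LYP-D3(BJ)/def2-SVP gives a barrier, counted from the reactant at its lowest located minimum, that is 3.9 kcal/mol higher, in electronic energy in the gas phase.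

What are the barriers themselves? As computed, level after level on the same structures (the saddle point and the minima on both sides, from B3LYP-D3(BJ)/def2-SVP), the barrier in electronic energy above the reactant at its lowest located minimum in the gas phase reads 28.3 kcal/mol at B3LYP-D3(BJ)/def2-SVP, 32.3 kcal/mol at B3LYP-D3(BJ)/6-31G(d), 28.5 kcal/mol at PBE0-D3(BJ)/def2-TZVP, 32.0 kcal/mol at ωB97X-D/6-311+G(d,p) and 32.2 kcal/mol at ωB97X-D/def2-TZVP.

Now the energy of the product, taken in the same order of levels. In the calculation the step from imine to dienamine carries a reaction energy of 4.6 kcal/mol at B3LYP-D3(BJ)/def2-SVP in the gas phase, in electronic energy, between the reactant and the product, each at its lowest located minimum. Next stand a reaction energy of 9.4 kcal/mol at B3LYP-D3(BJ)/6-31G(d)//B3LYP-D3(BJ)/def2-SVP in the gas phase, in electronic energy, between the reactant and the product, each at its lowest located minimum and a reaction energy of 5.6 kcal/mol at PBE0-D3(BJ)/def2-TZVP//B3LYP-D3(BJ)/def2-SVP in the gas phase, in electronic energy, between the reactant and the product, each at its lowest located minimum. The two remaining levels give a reaction energy of 6.4 kcal/mol at ωB97X-D/6-311+G(d,p)//B3LYP-D3(BJ)/def2-SVP in the gas phase, in electronic energy, between the reactant and the product, each at its lowest located minimum and a reaction energy of 6.1 kcal/mol at ωB97X-D/def2-TZVP//B3LYP-D3(BJ)/def2-SVP in the gas phase, in electronic energy, between the reactant and the product, each at its lowest located minimum.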